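The bonds to be made and broken in `C[C:12]1=[CH:4][CH:9]=[C:10](C2CC2)[CH2:5][CH2:1]1.[CH2:3]=[CH2:6]>>C[c:12]1[cH:4][cH:9][c:10](C2CC2)[cH:5][cH:1]1.[CH3:3][CH3:6]` are H5-C3 and H1-C6, which form, and H5-C5 and C1-H1, which break. As drawn, from left to right, this step is a transfer of two hydrogens from a dihydroarene to an alkene, drawn as one step. Partner A is `C[C:12]1=[CH:4][CH:9]=[C:10](C2CC2)[CH2:5][CH2:1]1`, which bears C1, H1, C4, C5, H5, C9, C10 and C12, and partner B is `[CH2:3]=[CH2:6]`, which bears C3 and C6. In partner A, C1 and C5 are neighbours in a six-membered ring, and each gives up one hydrogen: H1 from C1 and H5 from C5. The methyl group stands on C12, next to C1, and the cyclopropyl group stands on C10, next to C5. The ring of partner A holds two double bonds, C12-C4 and C9-C10, and the ring of the product is a benzene ring. In partner B, C3 and C6 are joined by a double bond, and each of these carbons receives one hydrogen: H5 goes to C3 and H1 goes to C6. C3-C6 drops to a single bond.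

Do the two hydrogens travel in unison? What lengths do the four bonds reach at the saddle point, how far has each come, and which partner gives up charge?

The optimised structure of the transition state has H5-C3 at 1.46 Å and H1-C6 at 1.46 Å and H5-C5 at 1.30 Å and C1-H1 at 1.30 Å at the transition state. The two bonds that break begin with H5-C5 measuring 1.11 Å at the reactant end of the path and C1-H1 measuring 1.10 Å. The two that form end with H5-C3 measuring 1.10 Å at the product end of the path and H1-C6 measuring 1.10 Å. Charges are IAO charges and bond orders are Wiberg bond orders in the IAO basis, at B3LYP-D3(BJ)/def2-SVP. Of the new bonds, the bond order of H5-C3 at the transition state, 0.38, and that of H1-C6, 0.39, are about the same. Of the old ones, the bond order of H5-C5 at the transition state, 0.55, and that of C1-H1, 0.55, are about the same. The four forming and breaking bonds have made 41% of their change in bond order on average at the transition state, and the saddle point is central. Along the path H1-C6 and H5-C3 change together, and along the path C1-H1 and H5-C5 change together. The path runs in one stage, and the transition state has a single imaginary frequency of 1431i cm-1.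

The flow of electrons between the partners comes next. Partner A has given up 0.11 e of charge at the transition state, and partner B has taken up 0.11 e of charge at the transition state. Which pair of frontier orbitals lies closer? The gap from the HOMO of partner B to the LUMO of partner A at B3LYP-D3(BJ)/def2-SVP, 6.9 eV, is larger than the gap from the HOMO of partner A to the LUMO of partner B at B3LYP-D3(BJ)/def2-SVP, 5.6 eV.

How high is the barrier? Here the level is ωB97M-V/def2-TZVP//B3LYP-D3(BJ)/def2-SVP in the gas phase, energies are told in electronic energy and a barrier is measured from the complex of the two partners, save where something else is named. The climb comes out as a 37.2 kcal/mol barrier above the complex of the two partners, in electronic energy at ωB97M-V/def2-TZVP//B3LYP-D3(BJ)/def2-SVP in the gas phase. What does it cost to bend each partner into shape? The 32.5 kcal/mol of electronic energy to distort partner A, the 10.9 kcal/mol of electronic energy to distort partner B and the electronic interaction energy of -20.4 kcal/mol between them add up to the barrier of 23.0 kcal/mol in electronic energy above the separated molecules at B3LYP-D3(BJ)/def2-SVP in the gas phase. Where does the step end? The calculation closes it with a reaction energy that comes to -37.9 kcal/mol between the minima at the two ends of the path, in electronic energy at ωB97M-V/def2-TZVP//B3LYP-D3(BJ)/def2-SVP in the gas phase.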